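In the step below, which of the two new carbon-carbon bonds has come further at the transition state, and how high is the barrier to reach it?

The step as drawn is `O=[C:3]=[C:9](Cl)Cl.CC(C)OC[C:8]#[CH:4]>>CC(C)OC[C:8]1=[CH:4][C:9](Cl)(Cl)[C:3]1=O`. As drawn, from left to right, this step is a [2+2] cycloaddition of a ketene with an alkyne to a cyclobutenone. Partner A is `O=[C:3]=[C:9](Cl)Cl`, which bears C3 and C9, and partner B is `[CH:4]#[C:8]COC(C)C`, which bears C4 and C8.

Reading the structures: in partner A, C3 carries the oxygen and is double-bonded to C9, which carries two chlorine atoms. In partner B, C8 and C4 share the triple bond; C4 carries one hydrogen, and C8 carries a methylene group linked through oxygen to an isopropyl group. Two bonds form, C9-C4 and C3-C8. C9-C3 drops to a single bond and C8-C4 drops to a double bond. The product holds a four-membered ring. Three things stay open. Do the two new bonds grow at one pace? Which partner gives electrons to the other? What does each partner pay to take its transition-state shape?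

Start with the new bonds. By bond order is meant the Wiberg bond order in the IAO basis, by charge the IAO charge, at B3LYP-D3(BJ)/def2-SVP. The optimised saddle point has 2.82 Å for C9-C4 and 1.75 Å for C3-C8 at the transition state, with a C9-C4 bond order of 0.13 and a C3-C8 bond order of 0.52. The drawn double bond and triple bond of the partners show a C9-C3 bond order of 1.43 and a C8-C4 bond order of 2.32. Over the whole path, C9-C4 has made 13% of its change in bond order, while C3-C8 has made 51% of its change in bond order. At the transition state, C9-C4 is less advanced than C3-C8. Where does this place the saddle point on the path? The two forming bonds have made 32% of their change in bond order on average at the transition state. The saddle point is early.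

Now the electrons. Which pairing of frontier orbitals lies closer? The gap from the HOMO of partner B to the LUMO of partner A at B3LYP-D3(BJ)/def2-SVP, 4.6 eV, is smaller than the gap from the HOMO of partner A to the LUMO of partner B at B3LYP-D3(BJ)/def2-SVP, 7.1 eV. The direction of flow comes from the charges: partner B has given up 0.27 e of charge at the transition state, and partner A has taken up 0.27 e of charge at the transition state. The hydrogen-bearing carbon of partner B runs from C4 with a charge of -0.22 e at the reactant end of the path to C4 with a charge of -0.09 e at the transition state.

The energies remain. For them, what follows is electronic energy at ωB97M-V/def2-TZVP on geometries from B3LYP-D3(BJ)/def2-SVP in the gas phase, with each barrier counted from the separated molecules, wherever nothing else is named. What does the bending cost? The electronic distortion energy of partner A at B3LYP-D3(BJ)/def2-SVP in the gas phase, 26.2 kcal/mol, is larger than that of partner B, 6.3 kcal/mol. Against that cost stands an electronic interaction energy of -21.7 kcal/mol between the two distorted partners at the transition state at B3LYP-D3(BJ)/def2-SVP in the gas phase. How high is the climb? The calculation gives a barrier of 17.8 kcal/mol in electronic energy above the separated molecules at ωB97M-V/def2-TZVP//B3LYP-D3(BJ)/def2-SVP in the gas phase. Where does the step end? It closes with a -56.8 kcal/mol reaction energy in electronic energy between the separate, relaxed molecules of the two sides at ωB97M-V/def2-TZVP//B3LYP-D3(BJ)/def2-SVP in the gas phase.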